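`C/[C:1]([CH3:8])=[CH:10]/[CH-:6][N+:2]#[C:7]c1ccccc1F`

When H8 crosses from C8 to C7, how evenly do the two carbons share it at the saddle point? The structures come before any answer: `C/[C:1]([CH3:8])=[CH:10]/[CH-:6][N+:2]#[C:7]c1ccccc1F>>C[C:1](=[CH2:8])/[CH:10]=[CH:6]\[N:2]=[CH:7]\c1ccccc1F`. The step drawn here, read from left to right, is a [1,6] shift of hydrogen from a methyl group, cis to the dipole on the far carbon of the vinyl group, to the nitrile carbon of a C-vinyl nitrile ylide, giving a 2-azatriene.

What can be read off the drawing? C1 carries two methyl groups, and C8 is one of them. C1 is double-bonded to C10, and C10 is joined to C6, the carbon with the formal negative charge. C6 is bonded to N2, the nitrogen with the formal positive charge, and N2 is bonded to C7, the nitrile carbon, which holds the fluorophenyl ring. One bond forms, H8-C7, and one breaks, H8-C8. The chain changes as well: C8-C1 rises to a double bond, C10-C6 rises to a double bond, C1-C10 drops to a single bond, and N2-C7 drops from a triple to a double bond.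

What has to be known now? The distances come at the start. The saddle point has a single imaginary frequency of 1046i cm-1, and there H8-C7 at the transition state, 1.43 Å, is longer than H8-C8, 1.29 Å. H8 begins with an H8-C8 distance of 1.11 Å at the reactant end of the path and ends with an H8-C7 distance of 1.10 Å at the product end of the path.

What second measure can test those distances? By bond order is meant the Wiberg bond order in the IAO basis, by charge the IAO charge, at B3LYP-D3(BJ)/def2-SVP. The transition state holds a bond order of 0.38 for H8-C7 at the transition state and a bond order of 0.55 for H8-C8. How far has each bond come? H8-C7 has covered 41% of the way to its product bond order, and H8-C8 has covered 42% of the way to its product bond order. Put directly, at the transition state, H8-C8 and H8-C7 are about equally far along. Where does that place the saddle point between the two ends? The transition state is central, and the path runs in one stage.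

And the chain at that point? It shows a bond order of 1.23 for C8-C1 at the transition state, a bond order of 1.29 for C10-C6 and a bond order of 1.53 for C1-C10.

Does H8 take on charge in transit? It carries 0.14 e on H8 at the reactant end of the path and 0.14 e on H8 at the transition state.

Only now comes the cost, and a sceptic asks how much it hangs on the method. What follows is electronic energy at ωB97M-V/def2-TZVP on geometries from B3LYP-D3(BJ)/def2-SVP in the gas phase, with each barrier counted from the minimum at the reactant end of the path, wherever nothing else is named. Level after level on the same structures (the saddle point and the minima on both sides, from B3LYP-D3(BJ)/def2-SVP), the barrier in electronic energy above the minimum at the reactant end of the path in the gas phase reads 9.6 kcal/mol at B3LYP-D3(BJ)/def2-SVP, 10.9 kcal/mol at B3LYP-D3(BJ)/def2-TZVP, 12.4 kcal/mol at M06-2X/6-31G(d), 9.2 kcal/mol at PBE0-D3(BJ)/def2-TZVP and 12.8 kcal/mol at ωB97M-V/def2-TZVP.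

Where does the step end? The calculation closes it with a -24.9 kcal/mol reaction energy at ωB97M-V/def2-TZVP//B3LYP-D3(BJ)/def2-SVP in the gas phase, in electronic energy, between the minima at the two ends of the path.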